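`c1ccc([N+:5](=[CH2:6])[O-:7])cc1.C[C:4]#[C:2]Br`

The ring to watch has five atoms, O7, N5, C6, C4 and C2, and they come from two molecules: `c1ccc([N+:5](=[CH2:6])[O-:7])cc1.C[C:4]#[C:2]Br>>C[C:4]1=[C:2](Br)[O:7][N:5](c2ccccc2)[CH2:6]1`. As drawn, from left to right, this step is a 1,3-dipolar cycloaddition of a nitrone to an alkyne. On the left stands the nitrone `[CH2:6]=[N+:5]([O-:7])c1ccccc1`. Its reacting atoms form a chain of three, C6, N5 and O7. C6 is a methylene end with two hydrogens, double-bonded to N5. N5 carries the phenyl group and a formal positive charge, and O7 carries a formal negative charge. The partner is the alkyne `C[C:4]#[C:2]Br`, a three-carbon chain with a bromine at one end. Its triple bond is C4-C2: C4 bears the methyl group and C2 bears the bromine. On the right stands one neutral molecule, `C[C:4]1=[C:2](Br)[O:7][N:5](c2ccccc2)[CH2:6]1`, in which N5 and O7 carry no formal charge. Two bonds form and none breaks. C6-C4 joins the methylene end of the nitrone to the methyl-bearing carbon of the alkyne, and O7-C2 joins the oxygen end to the bromine-bearing carbon. C6-N5 drops to a single bond. C4-C2 is drawn as a double bond on the right, and it is now the one double bond of the ring. A reaction energy here is the product side's energy less the reactant side's, taken between the separate, relaxed molecules of the two sides; the class is one in which two molecules become one; the geometries, the harmonic frequencies and the energies all come from one level, B3LYP-D3(BJ)/def2-SVP in the gas phase. For this step the calculation gives a reaction energy of -55.6 kcal/mol in electronic energy and of -52.1 kcal/mol with zero-point energy: its correction is +3.5 kcal/mol. Zero-point energy is what vibrations hold even at absolute zero; one molecule made from two has more vibrations than the two had together. Across all classes, over 22,029 computed steps in which two molecules become one (none larger than 28 non-hydrogen atoms), the median of the corrections is +4.5 kcal/mol and four in five fall between +3.4 kcal/mol and +5.6 kcal/mol; so a step of no known class is estimated by its electronic reaction energy plus 4.5 kcal/mol, with 1.1 kcal/mol as the margin. That margin comes from the classes counted, most of them cycloadditions, and holds less often outside them. In this class by itself 424 steps are counted: a median correction of +3.9 kcal/mol, with four in five from +3.3 kcal/mol to +4.3 kcal/mol; this step lies inside that range. The reaction energy with zero-point energy of a further step of this class is estimated by its electronic reaction energy plus 3.9 kcal/mol, the margin being 0.6 kcal/mol, as far as that range reaches from the median; a margin here is on the correction alone, not on the reaction energy's own accuracy. This step by the coarser rule: -51.1 kcal/mol, against -52.1 kcal/mol from the calculation, a gap of 1.0 kcal/mol, inside that rule's margin of 1.1 kcal/mol. By the class's rule the estimate is -55.6 kcal/mol plus 3.9 kcal/mol, or -51.7 kcal/mol: a gap of 0.4 kcal/mol to the computed -52.1 kcal/mol, inside that rule's margin of 0.6 kcal/mol; of the two the class's rule lands nearer.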